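Put the two reactants side by side, `[CH2:4]=[C:1](OC)[O:7][CH2:3][C:9](=[CH2:5])C(=O)N(C)C` and `[CH2:4]=[C:1](OC)[O:7][CH2:3][C:9](=[CH2:5])c1ccco1`, and tell me what you see. A methoxy group sits on C1, which carries a double bond to the methylene C4 and a single bond to O7. O7 is bonded to the methylene C3, C3 is joined to C9, and C9 has a double bond to the methylene C5. What differs? Only the group on C9: dimethylcarbamoyl in one member, 2-furyl in the other. Which bonds have to change? C4-C5 forms and O7-C3 breaks, while C3-C9 and C1-O7 rise to double bonds and C9-C5 and C1-C4 drop to single bonds. Where does that leave the varied group? Its carbon, C9, has no bond forming or breaking on it, and it stands right next to C3 and C5, the two carbons at which those bonds end.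

What should such a group do? The forecaster reasoned that the methoxy group would make C4 nucleophilic and C5 the electrophilic end of the forming bond. It expected a group that pulls density out of the double bond at C5 to bring the barrier down and a group that pushes density into C5 to push it up. The forecaster judged the dimethylcarbamoyl group to be an acceptor of that kind. It thought of the 2-furyl group as a donor that would feed density into C9 and C5. The forecaster concluded that the dimethylcarbamoyl member would have the lower barrier, and it guessed the size of the gap as well.

What follows is electronic energy at ωB97M-V/def2-TZVP on geometries from B3LYP-D3(BJ)/def2-SVP in the gas phase wherever nothing else is named, with each barrier counted from the reactant at its lowest located minimum. On the direction of the effect, the blind forecast that the dimethylcarbamoyl member would have the lower barrier holds: the barrier in electronic energy above the reactant at its lowest located minimum at ωB97M-V/def2-TZVP//B3LYP-D3(BJ)/def2-SVP in the gas phase for the dimethylcarbamoyl member, 21.8 kcal/mol, is lower than that for the 2-furyl member, 24.3 kcal/mol. The blind forecast of 2.0 kcal/mol for the gap by which the dimethylcarbamoyl member would lie below the other, both barriers taken in electronic energy above the reactant at its lowest located minimum at ωB97M-V/def2-TZVP//B3LYP-D3(BJ)/def2-SVP in the gas phase, came out 0.5 kcal/mol too small, which counts as a hit. How far apart do the two barriers lie, then? The barrier in electronic energy above the reactant at its lowest located minimum at ωB97M-V/def2-TZVP//B3LYP-D3(BJ)/def2-SVP in the gas phase of the 2-furyl member lies 2.5 kcal/mol above that of the dimethylcarbamoyl member.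

Now walk into the two transition states, and settle the terms before you do: bond orders are Wiberg bond orders in the IAO basis and charges are IAO charges, at B3LYP-D3(BJ)/def2-SVP. The group sits next to C3, and O7-C3 is the bond to ask about now. How far has it come? The share of its change in bond order that O7-C3 has made at the transition state of the 2-furyl member, 42%, is larger than that at the transition state of the dimethylcarbamoyl member, 36%. The forming bond is C4-C5. Within the dimethylcarbamoyl member you can set the two bonds against each other: at the transition state of the dimethylcarbamoyl member, O7-C3 and C4-C5 are about equally far along. Now compare the members atom by atom: the two members are about the same in the share of its change in bond order that C4-C5 has made, the charge on C4, the charge on O7 and the charge on C3, all at the transition state. One reacting atom still deserves your eye: C5, the other neighbour of C9. The charge on C5 at the transition state of the 2-furyl member, -0.23 e, is more negative than that at the transition state of the dimethylcarbamoyl member, -0.20 e. Where on the path do these saddle points sit? The transition state is early in both members. And where does the step end? The reaction energy in electronic energy between the separate, relaxed molecules of the two sides at ωB97M-V/def2-TZVP//B3LYP-D3(BJ)/def2-SVP in the gas phase for the 2-furyl member, -37.3 kcal/mol, is higher than that for the dimethylcarbamoyl member, -39.1 kcal/mol. Finally, go back to the barriers and read them at the level the geometries came from: the barrier in electronic energy above the reactant at its lowest located minimum at B3LYP-D3(BJ)/def2-SVP in the gas phase for the dimethylcarbamoyl member, 18.0 kcal/mol, is lower than that for the 2-furyl member, 20.4 kcal/mol.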